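Let us start with the bonds. In `C[Si](C)(C)O[C:7](/[CH:3]=[CH:1]\[CH:5]=[CH2:4])=[CH2:2]` the two methylene ends, C4 and C2, are not joined, and in `C[Si](C)(C)O[C:7]1=[CH:3][CH:1]=[CH:5][CH2:4][CH2:2]1` they are. C4-C2 is the one new bond that forms, and nothing breaks. What happens to the rest of the chain? Read it off the drawings. C4-C5 drops to a single bond, and C5-C1 rises to a double bond. C1-C3 drops to a single bond, and C3-C7 rises to a double bond. C7-C2 drops to a single bond. You see three double bonds in the open chain and two in the product, whose ring counts six carbon atoms. The silyloxy group stays on C7 throughout, and its bonds are untouched.

Now you need an energy, and an energy needs a convention. Here it is: barriers are counted from the reactant at its lowest located minimum; unless something else is named they are given in electronic energy, in the gas phase, at B3LYP-D3(BJ)/def2-SVP. The geometries of the saddle point and of the minima on both sides were optimised at B3LYP-D3(BJ)/def2-SVP, and every other level is a single point on those geometries.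

How high is the climb to the saddle point where C4 meets C2? The calculation finds a barrier of 28.5 kcal/mol in electronic energy above the reactant at its lowest located minimum at B3LYP-D3(BJ)/def2-SVP in the gas phase. And what does the ring closure return? The same calculation yields a -18.5 kcal/mol reaction energy in electronic energy between the separate, relaxed molecules of the two sides at B3LYP-D3(BJ)/def2-SVP in the gas phase.

A barrier is always a barrier at some level. What does the number look like at the next one? Take the levels one by one. The first single point comes out with a barrier of 29.7 kcal/mol in electronic energy above the reactant at its lowest located minimum at M06-2X/6-31G(d)//B3LYP-D3(BJ)/def2-SVP in the gas phase. Which way is that shift, and by how much? Here, in electronic energy in the gas phase, the change from B3LYP-D3(BJ)/def2-SVP to M06-2X/6-31G(d)//B3LYP-D3(BJ)/def2-SVP raises the barrier, counted from the reactant at its lowest located minimum, by 1.2 kcal/mol. For the reaction itself this level has a -21.7 kcal/mol reaction energy in electronic energy between the separate, relaxed molecules of the two sides at M06-2X/6-31G(d)//B3LYP-D3(BJ)/def2-SVP in the gas phase.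

Now the remaining level. Its single point puts the saddle point at a barrier of 27.0 kcal/mol in electronic energy above the reactant at its lowest located minimum at PBE0-D3(BJ)/def2-SVP//B3LYP-D3(BJ)/def2-SVP in the gas phase. For the reaction it has a -24.6 kcal/mol reaction energy in electronic energy between the separate, relaxed molecules of the two sides at PBE0-D3(BJ)/def2-SVP//B3LYP-D3(BJ)/def2-SVP in the gas phase. And the shift of the barrier? As computed, in electronic energy in the gas phase, the change from B3LYP-D3(BJ)/def2-SVP to PBE0-D3(BJ)/def2-SVP//B3LYP-D3(BJ)/def2-SVP lowers the barrier, counted from the reactant at its lowest located minimum, by 1.4 kcal/mol.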